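Let us put the step on the board and look at what hangs on the reacting atoms: `Fc1ccc([C@@H:2]2[CH2:5][CH:8]=[N:3]2)cc1>>Fc1ccc(/[CH:2]=[N:3]\[CH:8]=[CH2:5])cc1`. C2 carries a para-fluorophenyl group and one hydrogen, C5 is a methylene, C8 carries one hydrogen, and N3 carries nothing beyond its two ring bonds. These four atoms make up a four-membered ring, and its one double bond joins C8 and N3. Now the right-hand side. C5-C2 breaks, and the ring is gone. C5-C8 rises to a double bond, N3-C2 rises to a double bond, and C8-N3 drops to a single bond. C2 keeps its aryl group, and N3 now carries a vinyl group through C8.

The step drawn here, read from left to right, is a four-electron ring opening of a 1-azetine.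

Two questions stand open for us. How high is the saddle point of this step, and how far does that number differ from one level to the next? The saddle point and the minima on both sides were optimised at B3LYP-D3(BJ)/def2-SVP, and each other level we look at is a single point on those structures. Energies are given in electronic energy at B3LYP-D3(BJ)/def2-SVP in the gas phase, unless something else is named, and a barrier is counted from the reactant at its lowest located minimum. For the opening of the ring, the calculation finds a barrier of 34.7 kcal/mol in electronic energy above the reactant at its lowest located minimum at B3LYP-D3(BJ)/def2-SVP in the gas phase. The whole step comes with a reaction energy of -9.3 kcal/mol in electronic energy between the separate, relaxed molecules of the two sides at B3LYP-D3(BJ)/def2-SVP in the gas phase.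

Three more levels remain, and we take them in the order of their names. What do we get at B3LYP-D3(BJ)/6-31G(d)? The saddle point here stands at a barrier of 35.0 kcal/mol in electronic energy above the reactant at its lowest located minimum at B3LYP-D3(BJ)/6-31G(d)//B3LYP-D3(BJ)/def2-SVP in the gas phase. For the whole step we write down a reaction energy of -8.5 kcal/mol in electronic energy between the separate, relaxed molecules of the two sides at B3LYP-D3(BJ)/6-31G(d)//B3LYP-D3(BJ)/def2-SVP in the gas phase. Going from B3LYP-D3(BJ)/def2-SVP to B3LYP-D3(BJ)/6-31G(d)//B3LYP-D3(BJ)/def2-SVP, in electronic energy in the gas phase, moves the barrier, counted from the reactant at its lowest located minimum, by 0.4 kcal/mol, which counts as about the same.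

Now both the functional and the basis set change. What does ωB97M-V/def2-TZVP give for this ring opening? On the board goes a barrier of 39.4 kcal/mol in electronic energy above the reactant at its lowest located minimum at ωB97M-V/def2-TZVP//B3LYP-D3(BJ)/def2-SVP in the gas phase. Beside it we note a reaction energy of -3.4 kcal/mol in electronic energy between the separate, relaxed molecules of the two sides at ωB97M-V/def2-TZVP//B3LYP-D3(BJ)/def2-SVP in the gas phase. Going from B3LYP-D3(BJ)/def2-SVP to ωB97M-V/def2-TZVP//B3LYP-D3(BJ)/def2-SVP, in electronic energy in the gas phase, raises the barrier, counted from the reactant at its lowest located minimum, by 4.7 kcal/mol.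

One level remains. What does ωB97X-D/def2-TZVP give for the saddle point and for the two ends? The ring opening has a barrier of 40.0 kcal/mol in electronic energy above the reactant at its lowest located minimum at ωB97X-D/def2-TZVP//B3LYP-D3(BJ)/def2-SVP in the gas phase. The two ends are separated by a reaction energy of -4.0 kcal/mol in electronic energy between the separate, relaxed molecules of the two sides at ωB97X-D/def2-TZVP//B3LYP-D3(BJ)/def2-SVP in the gas phase. Going from B3LYP-D3(BJ)/def2-SVP to ωB97X-D/def2-TZVP//B3LYP-D3(BJ)/def2-SVP, in electronic energy in the gas phase, raises the barrier, counted from the reactant at its lowest located minimum, by 5.3 kcal/mol.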